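`C/C=[C:9](/O)[CH:2](N)[C-:6]=[NH2+:1]`

Which bonds at C9 have to be made and broken in `C/C=[C:9](/O)[CH:2](N)[C-:6]=[NH2+:1]>>C/C=[C:9](O)\[C:6]([NH2:1])=[CH:2]/N`? Sorted by what happens to the bonds, this step stands with steps that start from one molecule, from a public data set, recomputed at one level, in which likewise a carbon-carbon bond forms, a carbon-carbon bond breaks, a carbon-carbon single bond becomes a double bond and a carbon-nitrogen double bond becomes a single bond. Membership goes by the changing bonds and by which of them share an atom, not by what else the molecule bears; the largest member has 9 non-hydrogen atoms.

What is the reactant? It is one open chain that carries a pair of formal charges. C2 bears one hydrogen and an amino group, and it is bonded to both C9 and C6. C9 bears a hydroxyl group and is doubly bonded to an unlabelled carbon that carries a methyl group and a hydrogen. C6 has no hydrogen. Its two neighbours are C2 and N1, it carries a formal negative charge, and it is doubly bonded to N1, which bears two hydrogens and a formal positive charge.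

What happens at C9? C9-C2 breaks and C9-C6 forms. At the saddle point, C9, C2 and C6 form a three-membered ring, and N1 lies outside it.

What happens to the bond between C2 and C6, and to the one between C6 and N1? C6-C2 rises to a double bond and C6-N1 drops to a single bond.

What is new in the product? The product `C/C=[C:9](O)\[C:6]([NH2:1])=[CH:2]/N` is a neutral open chain in which the new C9-C6 bond joins two carbon-carbon double bonds. C6 now bears C9, the amino group of N1 and the double bond to C2, and C2 now bears one hydrogen, an amino group and that double bond.

Both barriers count from the minimum at the reactant end of the path, at B3LYP-D3(BJ)/def2-SVP, with geometries and harmonic frequencies of that level, as an ideal gas at 298.15 K and 1 atm; in this class one molecule passes through the saddle point. The Gibbs free energy of activation is the electronic barrier plus the changes in zero-point energy and thermal enthalpy, plus the entropy term, which is minus the temperature times the change in entropy. This step has an electronic barrier of 21.5 kcal/mol; in free energy it stands at 20.7 kcal/mol: a correction of -0.8 kcal/mol. Counted over 114 of the class's steps, the correction has a median of -1.3 kcal/mol; the middle four fifths reach from -2.2 kcal/mol to -0.5 kcal/mol; the step told here lies inside that range. An estimate for a further step of the class: its electronic barrier with 1.3 kcal/mol taken off, give or take 0.9 kcal/mol; at least four counted steps in five bear that out. Checked on this step itself: 20.2 kcal/mol from the rule, 20.7 kcal/mol from the calculation, a distance of 0.5 kcal/mol, inside the margin.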